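What happens to the bonds when this bicyclic adduct gives up dinitrogen, and how far does its barrier move between two calculations?

Take the drawing, `CC[C@@H]1[C@@H](C)[C@H:2]2[CH:5]=[N:7][C@:9]1(C)[N:6]=[N:3]2>>CC[C@@H]1[C@@H](C)[CH:2]=[CH:5][N:7]=[C:9]1C.[N:3]#[N:6]`. Bridgehead C9 carries a methyl group, and the ring carbon next to it carries the ethyl group. Bridgehead C2 carries a hydrogen, and the ring carbon next to it carries the other methyl group. The step drawn here, read from left to right, is a retro-Diels-Alder loss of dinitrogen from the bicyclic adduct of an azine and an alkene.

Three bridges of two atoms each join C9 and C2: N6 and N3, doubly bonded as drawn; C5 and N7, also doubly bonded as drawn; and the two substituted carbons. Each pair of bridges makes a six-membered ring. Two bonds break, C9-N6 and N3-C2, and N6-N3 rises to the triple bond of dinitrogen. In the remaining skeleton, C2-C5 rises to a double bond, C5-N7 drops to a single bond, and C9-N7 rises to a double bond. The product is a single six-membered ring of N7 and five carbons, its two double bonds carrying hydrogen on C2 and C5 and the methyl group on C9.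

Barriers from the reactant at its lowest located minimum, in electronic energy, in the gas phase, on geometries optimised at B3LYP-D3(BJ)/def2-SVP. This step's barrier reads 7.6 kcal/mol at B3LYP-D3(BJ)/def2-SVP and 6.2 kcal/mol at B3LYP-D3(BJ)/def2-TZVP, a move by -1.4 kcal/mol. That move has a median of -1.3 kcal/mol in its class (376 steps computed alike) and runs from -1.5 kcal/mol to -1.1 kcal/mol in eight of ten: this step lies inside that span. What to allow for on a next step of this class computed alike: 0.2 kcal/mol around the barrier at B3LYP-D3(BJ)/def2-SVP with the class's median added, as in eight of ten or more of these steps. 1.4 kcal/mol is this step's miss with nothing added, 0.1 kcal/mol its miss with the median added (7.6 kcal/mol gives 6.3 kcal/mol, against 6.2 kcal/mol at B3LYP-D3(BJ)/def2-TZVP); the second is within the allowance. The 376 steps counted include this step.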